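`O=[CH:7][CH:1]=[CH2:6].N[CH:3]=[O:5]`

Let us begin with what is drawn on the board. In the enal, C1 sits between the formyl carbon C7 and the methylene end C6, and C1 and C6 share the double bond. In the partner, C3 carries an amino group and is double-bonded to O5. The step we want to think through is `O=[CH:7][CH:1]=[CH2:6].N[CH:3]=[O:5]>>N[CH:3]1[O:5][CH:1]1[CH2:6][CH:7]=O`.

Reading across the arrow, we count three bonds that form: C7-C6, C3-C1 and O5-C1. One bond breaks, C7-C1. C1-C6 drops to a single bond, and so does C3-O5. The formyl group keeps its own oxygen on both sides of the arrow. The product as drawn has a three-membered ring holding one oxygen, with the amino group on the ring and the formyl group out on a side chain.

What should we make of this from the structures alone? The forecaster reasoned that the formyl group would slide from C1 to C6 and leave a divalent carbon at C1. The forecaster judged that this migration would be the demanding part, since a conjugated enal would have to become a divalent carbon. It expected a barrier above those of ordinary cycloadditions. The forecaster reasoned that C7-C1 would have to loosen first, and that C3-C1 and O5-C1 would close only afterward. The forecaster inferred a central transition state that would govern the migration with the ring closure still barely begun. It concluded that the path would run in two recognizable stages through the single saddle.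

Now we turn to the calculation: what follows is electronic energy at B3LYP-D3(BJ)/def2-SVP in the gas phase wherever nothing else is named, with each barrier counted from the complex of the two partners. For the bonds, bond orders are Wiberg bond orders in the IAO basis.

Where does the transition state lie? The transition state lies at 49% of the stretch of the path in which the bonds change. Here we keep our eye on C7-C6 and C7-C1: 49% into the stretch of the path in which the bonds change, the electronic energy at B3LYP-D3(BJ)/def2-SVP in the gas phase stands at 92.5 kcal/mol above the complex of the two partners; C7-C6 is 1.76 Å long (bond order 0.55), C3-C1 is 1.75 Å long (0.57), O5-C1 is 2.07 Å long (0.22), C7-C1 is 1.65 Å long (0.65). The forecaster expected the ring closure to have barely begun here, but C3-C1 is already further along than that.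

The saddle carries a 92.8 kcal/mol barrier in electronic energy above the complex of the two partners at ωB97M-V/def2-TZVP//B3LYP-D3(BJ)/def2-SVP in the gas phase. Beside it stands a 92.5 kcal/mol barrier in electronic energy above the complex of the two partners at B3LYP-D3(BJ)/def2-SVP in the gas phase. The blind forecast of 62.0 kcal/mol for the barrier in electronic energy above the complex of the two partners at B3LYP-D3(BJ)/def2-SVP in the gas phase came out 30.5 kcal/mol too low.

On the position of the saddle, the blind forecast that the transition state would be central holds: the four forming and breaking bonds have made 44% of their change in bond order at the transition state, on average: by that measure (under 40% early, over 60% late) it is central; where it lies on the way, in per cent of the stretch, is another measure. The blind forecast that the path would run in two stages does not hold: the path runs in one stage.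

Do the bonds change together or one after the other? Along the path O5-C1 lags behind C3-C1. In the matter of sequence, the blind forecast that C7-C1 would change before C3-C1 along the path has the numbers leaning against it: at the saddle they put C3-C1 ahead, though not by enough on every measure for a firm call.

On the other side of the saddle we look again at O5-C1 and C7-C1: 97% into the stretch of the path in which the bonds change, the electronic energy at B3LYP-D3(BJ)/def2-SVP in the gas phase stands at 49.6 kcal/mol above the complex of the two partners; C7-C6 is 1.55 Å long (bond order 0.94), C3-C1 is 1.48 Å long (0.93), O5-C1 is 1.58 Å long (0.85), C7-C1 is 2.12 Å long (0.08).

At 97% of that stretch the path is not yet at its end: the energy there lies 21.3 kcal/mol above the minimum at the product end of the path. The step carries a 28.3 kcal/mol reaction energy in electronic energy between the minima at the two ends of the path at B3LYP-D3(BJ)/def2-SVP in the gas phase. B3LYP-D3(BJ)/def2-SVP puts this step's reaction energy too high: on the same geometries ωB97M-V/def2-TZVP gives +21.2 kcal/mol.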